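Which bonds have to be made and broken, and between which labelled atoms, when `C/[N:5]=[CH:4]/[O:6][C:8](=O)c1ccc(C(F)(F)F)cc1>>C[N:5]([CH:4]=[O:6])[C:8](=O)c1ccc(C(F)(F)F)cc1` is read from left to right?

The step drawn here, read from left to right, is a Mumm rearrangement.

The bond to be made is N5-C8, and the bond to be broken is O6-C8. On the left, four reacting atoms stand in a chain: N5 is joined by a double bond to C4, C4 by a single bond to O6, and O6 by a single bond to C8. N5 has one further neighbour, the carbon of a methyl group, and C4 carries one hydrogen. C8 is a carbonyl carbon, with a doubly bonded oxygen of its own and a bond to a benzene ring, and that ring bears a trifluoromethyl group para to the position that holds C8.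

On the right stands an imide, an isomer of the molecule on the left, with the same atoms in a new arrangement. N5 is now bonded to three carbons: the methyl carbon, C4 and C8. In the new drawing C4-O6 rises to a double bond, and C4-N5 drops to a single bond. C4, its hydrogen and O6 make up a formyl group on N5, and O6 is bonded to C4 alone. C8, with its carbonyl oxygen and its ring, makes up an aroyl group on the same nitrogen, and the two carbonyl carbons of the imide, C4 and C8, both have N5 as their neighbour.

By reaction energy is meant the difference between the reactant and the product, each at its lowest located minimum; electronic energies in the gas phase are used throughout; the geometries come from B3LYP-D3(BJ)/def2-SVP and stay the same at both levels.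

The reaction energy of this step is -19.2 kcal/mol at B3LYP-D3(BJ)/def2-SVP, -17.4 kcal/mol at ωB97M-V/def2-TZVP: the reaction energy shifts by +1.8 kcal/mol.

Among the 147 steps counted for this class, the median shift is +2.3 kcal/mol and eight of ten fall between +1.5 kcal/mol and +3.1 kcal/mol; this step, one of those counted, lies inside that span.

Given a further step of the class, add 2.3 kcal/mol to its reaction energy at B3LYP-D3(BJ)/def2-SVP to estimate the one at ωB97M-V/def2-TZVP, give or take 0.8 kcal/mol, that span's farthest reach from its median; what the margin covers is the shift's spread among the counted steps, not the error of either level.

For this step the rule yields -19.2 kcal/mol plus 2.3 kcal/mol, that is -16.9 kcal/mol; at ωB97M-V/def2-TZVP the calculation gives -17.4 kcal/mol; the difference, 0.5 kcal/mol, is inside the margin.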